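Here is the drawing I start from: `[H]/N=[C:3](\C)[C:10](=[O:14])[N:11](C)O>>[O+:14]#[C-:10].[H]/N=[C:3](\C)[N:11](C)O`. I call this the first reaction. C3 is an imine carbon. It carries a methyl group and a double bond to an unlabelled imine nitrogen, and that nitrogen bears one hydrogen. C10 is a carbonyl carbon bonded straight to C3. O14 is its carbonyl oxygen. N11 is the amide nitrogen on C10, and it carries a methyl group and a hydroxyl group. So I have an imine joined directly to an amide whose nitrogen bears a hydroxyl group.

Now the bonds. C10-C3 breaks. N11-C10 breaks. N11-C3 forms. All three run among C3, C10 and N11. C10 ends up bonded to O14 alone. C10-O14 is drawn double on the left and triple on the right, in carbon monoxide. N11 now sits directly on C3. C3 keeps its methyl group and its imine nitrogen. What stands at the end and was absent at the start is carbon monoxide and an amidine, with the imine nitrogen and N11 on one carbon. At the transition state three of the four named atoms form a ring, and a bond that changes lies outside it. The hydrogens sit on the imine nitrogen, the hydroxyl oxygen and the two methyl groups, and each stays where it is.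

The next drawing: `[H]/[N:7]=[C:4](\C)C[CH2:9][CH:12](O)[NH2:6]>>[H]/[N:6]=[CH:12]\O.C[C:4]1([NH2:7])C[CH2:9]1`. This is the second reaction. C4 is an imine carbon too. N7 is its imine nitrogen, with one hydrogen of its own. C4 also carries a methyl group and an unlabelled methylene. That methylene leads on to C9, a second methylene. C12 is bonded to C9 and closes the chain. It bears one hydrogen, a hydroxyl group and the amino nitrogen N6. H6 is one of the two hydrogens on N6. So I have an open chain with an imine at one end and, at the other, a carbon holding both a hydroxyl group and an amino group.

Now its bonds. C12-C9 breaks. C9-C4 forms. N6-H6 breaks. N7-H6 forms. C12-N6 rises to a double bond. C4-N7 drops to a single bond. H6 crosses from N6 to N7, and every other hydrogen stays on its atom. At the transition state the reacting atoms form a ring of six atoms: C4, C9, C12, N6, H6 and N7. At the end C12 holds its hydroxyl group, its one hydrogen and a double bond to N6. The other product has a ring of three carbons: C4, C9 and the methylene that stood between them. C4 there carries the methyl group and an amino group, with the former H6 on N7.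

I set the drawings side by side. Both start from an imine carbon with a methyl group on it. Both hold a hydroxyl group, and that group stays out of every bond that changes. Both break a carbon-carbon bond. Both make a new bond at the imine carbon. There the two part ways. In the first reaction a nitrogen arrives at that carbon, and the imine stays an imine. In the second reaction a carbon arrives, and the imine double bond is gone, with a new one standing at the far end of the chain. The first reaction sends off a whole carbonyl unit. The second reaction carries a hydrogen from one nitrogen to the other.

Going through the atoms at the changing bonds in both drawings, I note that one or more of the bonds that form or break in the second reaction end at a hydrogen atom, in the first reaction none does; both start from one molecule and end as more than one; the two are paired because their electronic barriers lie within 5.0 kcal/mol, their heavy atoms within three, they share no molecule and are not of one class.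

All barriers here stand at ωB97M-V/def2-TZVP on geometries from B3LYP-D3(BJ)/def2-SVP in the gas phase; each barrier is counted from the minimum at the reactant end of the path. Zero-point and thermal terms come from a frequency calculation at B3LYP-D3(BJ)/def2-SVP, at 298.15 K.

For the first reaction, in kcal/mol: 78.0 in electronic energy, 75.1 with zero-point energy, 75.0 as an enthalpy, 76.0 as a free energy (harmonic, 1 atm), 75.5 as a free energy (low modes after Grimme, 1 M).

For the second reaction, in kcal/mol: 77.9 in electronic energy, 73.7 with zero-point energy, 73.7 as an enthalpy, 74.2 as a free energy (harmonic, 1 atm), 73.9 as a free energy (low modes after Grimme, 1 M).

Moving the standard state from 1 atm to 1 M leaves both free-energy barriers as they are: in each reaction one species goes in and one saddle point comes out. The low modes' treatment after Grimme moves the first reaction's barrier by about -0.5 and the second's by about -0.2 kcal/mol in the last step, apart from the standard state.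

In electronic energy the two barriers lie within 1.0 kcal/mol of each other; in free energy (low modes after Grimme, 1 M) the first reaction's is the higher by 1.6 kcal/mol. Step by step, the first reaction's barrier less the second's changes by +1.3 with zero-point energy, by -0.1 on the way to enthalpy, by +0.5 on the way to free energy and by -0.2 kcal/mol in the last step: together +1.5 kcal/mol, from +0.1 kcal/mol in electronic energy to +1.6 kcal/mol in free energy (low modes after Grimme, 1 M); a plus raises the first reaction's barrier against the second's. Of the four steps zero-point energy moves the gap most; that step leads in 81 of every 100 pairs of this kind (a hydrogen at the changing bonds in one reaction alone; both from one molecule to more than one) chosen as this one is, computed alike, in which one step leads at all. Adding zero-point energy moves the second reaction's barrier by -4.2 and the first reaction's by -2.9 kcal/mol: the second reaction's step is the lower.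

N6-H6 breaks at the amino end of the second reaction's chain, on the nitrogen bonded to C12.

Before anything changes the first reaction has eight bonds to hydrogen as drawn, the second twelve. The first reaction has eight modes above 2,500 cm-1 in the reactant and eight at the saddle point; the second has twelve and eleven; in both the first count equals the number of bonds to hydrogen atoms; the second reaction has one such mode fewer at its saddle point and one bond to hydrogen that breaks, N6-H6; the first reaction has none fewer and none that breaks. The modes above 2,500 cm-1 move the first reaction's barrier by +0.1 and the second's by -4.6 kcal/mol: the second reaction's part is the lower; all other modes together move the first's by -3.0 and the second's by +0.4 kcal/mol. As in 82 of 100 pairs of this kind, the reaction with a hydrogen among the atoms whose bonds form or break has the lower zero-point step; this share is counted over all pairs of the kind, and asks only which zero-point step is the lower. Stretches of bonds to hydrogen make up the modes above 2,500 cm-1; the second reaction's saddle point has one such stretch fewer than the reactant, that of the bond to hydrogen that breaks, and that stretch's zero-point energy comes off the barrier; of the gap of 4.7 kcal/mol that the modes above 2,500 cm-1 put between the two zero-point steps, all other modes together close 3.4 kcal/mol again.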